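Student: If the bromo group on the diene is replaced by a trimethylsiloxy group, what happens to its ring closure with the aldehyde?

Tutor: Let us begin with the drawing. The bromo member is `Br[C:4]([CH:8]=[CH2:9])=[CH2:1].FC(F)[CH:3]=[O:2]>>FC(F)[C@@H:3]1[CH2:9][CH:8]=[C:4](Br)[CH2:1][O:2]1`. Bromine sits on C4, an inner carbon of the diene. C4 is joined to the methylene end C1 and to C8, and C8 carries the other methylene end, C9. The aldehyde has C3 doubly bonded to O2, with a difluoromethyl group on C3. The trimethylsiloxy member starts from `C[Si](C)(C)O[C:4]([CH:8]=[CH2:9])=[CH2:1]`: the same skeleton with the same labels, and the trimethylsiloxy group in the place of bromine on C4.

Two bonds form, C9-C3 and C1-O2, and a six-membered ring closes. C8-C4 rises to a double bond, while C1-C4, C8-C9 and C3-O2 drop to single bonds. C4 itself forms no new bond, and it stands right next to C1, with C8 between it and C9. That leaves two open questions. What does the swap do to the barrier? How long is each new bond at the transition state, and how far has it come?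

Energies need a convention: unless the sentence names something else, read every energy as electronic energy at ωB97M-V/def2-TZVP on geometries from B3LYP-D3(BJ)/def2-SVP in the gas phase and every barrier as measured from the separated molecules. Each member's transition state is the endo one; the exo paths are not compared here. For the swap itself, going from the bromo member to the trimethylsiloxy member raises the barrier in electronic energy above the separated molecules at ωB97M-V/def2-TZVP//B3LYP-D3(BJ)/def2-SVP in the gas phase by 1.2 kcal/mol, from 20.8 kcal/mol to 22.0 kcal/mol.

Now look at each transition state, one bond at a time. C1-O2 has its carbon on C4, the atom that carries the change. How long is it? C1-O2 at the transition state of the trimethylsiloxy member, 2.13 Å, is longer than that bond at the transition state of the bromo member, 2.08 Å. C9-C3 stands at the other end of the diene, with C8 between its carbon and C4. How long is that one? C9-C3 at the transition state of the bromo member, 2.03 Å, is longer than that bond at the transition state of the trimethylsiloxy member, 1.99 Å.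

Lengths are one measure and bond orders another, and by bond order is meant the Wiberg bond order in the IAO basis, at B3LYP-D3(BJ)/def2-SVP. Which of the new bonds has come further in the trimethylsiloxy member? C9-C3 is further along than C1-O2 at the transition state of the trimethylsiloxy member. How far have the two come on average in each member? The mean share of their change in bond order that the two forming bonds have made at the transition state of the bromo member, 40%, and that at the transition state of the trimethylsiloxy member, 41%, are about the same. How evenly do they change? The calculation has a synchronicity of 0.85 at the transition state of the bromo member and a synchronicity of 0.80 at the transition state of the trimethylsiloxy member.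

Where does each saddle point stand on the path? The transition state of the bromo member is early, and the transition state of the trimethylsiloxy member is central. Where does the step end? The reaction energy in electronic energy between the separate, relaxed molecules of the two sides at ωB97M-V/def2-TZVP//B3LYP-D3(BJ)/def2-SVP in the gas phase for the trimethylsiloxy member, -32.2 kcal/mol, is higher than that for the bromo member, -34.6 kcal/mol.

Finally, the level of the geometries carries its own pair of barriers: the barrier in electronic energy above the separated molecules at B3LYP-D3(BJ)/def2-SVP in the gas phase for the bromo member, 14.8 kcal/mol, and that for the trimethylsiloxy member, 14.4 kcal/mol, are about the same.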